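`N[C:2](O)([CH:1]=O)[CH3:4]`

An amino group and a hydroxyl group sit on C2, next to the formyl carbon C1 and the methyl carbon C4, in the reaction `N[C:2](O)([CH:1]=O)[CH3:4]>>N[C:2](O)=[CH2:4].O=[CH2:1]`. The steps of one class all share one pattern of changing bonds between the same elements; in this step a carbon-hydrogen bond forms, a carbon-carbon bond breaks, a carbon-hydrogen bond breaks and a carbon-carbon single bond becomes a double bond; the members are steps that start from one molecule, taken from two public data sets and computed anew. In the steps of one class the same bonds change and the same ones share an atom; the members have at most 10 non-hydrogen atoms. The reactant `[CH3:4][C:2](N)(O)[CH:1]=O` is an aldehyde with a chain of three carbons, and C2 bears four different groups. C1 carries one hydrogen and a doubly bonded oxygen, while C4 carries three hydrogens, one of which is H4. One molecule gives two in this step, and four bonds change. H4 passes from one end of the chain to the other: the C4-H4 bond breaks and the C1-H4 bond forms. The C2-C1 bond breaks, which parts the formyl carbon from the rest of the chain, and C2-C4 rises to a double bond. At the saddle point the reacting atoms C1, C2, C4 and H4 form a ring of four atoms. The fragment holding C2 is `[CH2:4]=[C:2](N)O`, an enol with an amino group on its hydroxyl-bearing carbon, and C4 is now a methylene end. The fragment holding C1 is formaldehyde, `[CH2:1]=O`, in which C1 now bears the former H4 as its second hydrogen. Barriers from the minimum at the reactant end of the path, in electronic energy, in the gas phase, on geometries optimised at B3LYP-D3(BJ)/def2-SVP. The barrier of this step: 73.7 kcal/mol at B3LYP-D3(BJ)/def2-SVP; 75.7 kcal/mol at ωB97M-V/def2-TZVP; the move, +2.0 kcal/mol. Its class, 309 steps computed alike, has a median of +2.7 kcal/mol for that change, with eight of ten from +0.1 kcal/mol to +5.4 kcal/mol: this step lies inside that span. For a next step of this class computed alike, add the class's median to its barrier at B3LYP-D3(BJ)/def2-SVP and allow 2.7 kcal/mol either way for the barrier at ωB97M-V/def2-TZVP: eight of ten or more of the counted steps lay inside. This step's own barriers, 73.7 kcal/mol at B3LYP-D3(BJ)/def2-SVP and 75.7 kcal/mol at ωB97M-V/def2-TZVP, differ by 2.0 kcal/mol; with the median added the sum reads 76.4 kcal/mol and misses by 0.7 kcal/mol: within the allowance. The 309 steps counted include this step.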